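Take the drawing at its word and no further: `C(c1[c:3]([O:2][C:10](C)(C)[CH:6]=[CH2:8])[cH:4][c:5](O)cc1O)(n1cccc1)=O>>[C:3]1(=[O:2])[C@H:4]([CH2:8][CH:6]=[C:10](C)C)[C:5](O)=CC(O)=C1C(n1cccc1)=O`. In the reactant, C10 carries two methyl groups, the oxygen O2 and the alkene carbon C6, and C6 is doubly bonded to C8. O2 joins C10 to the ring carbon C3. One ring neighbour of C3 is C4, which carries a hydrogen; the other ring neighbour carries a carbonyl group bonded to the nitrogen of a pyrrole ring. Next to C4 stands C5, which bears a hydroxyl group, and a second hydroxyl group sits on the ring carbon beside the one with the carbonyl group. In the product, C4 carries that hydrogen and C8, O2 is a carbonyl oxygen on C3, and C10 is doubly bonded to C6.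

The drawing shows a Claisen shift of an allyl aryl ether.

What has to change? The new bond is C8-C4, and C10-O2 breaks. Comparing the two drawings, O2-C3 and C6-C10 each rise to a double bond, while C8-C6, C3-C4 and C4-C5 each drop to a single bond.

A drawing gives no distances. How long are the forming and the breaking bond at the saddle point? The saddle point shows C8-C4 of length 2.23 Å and C10-O2 at 2.10 Å at the saddle. For comparison, the computation finds C10-O2 at 1.46 Å at the reactant end of the path and C8-C4 measuring 1.57 Å at the end of the path.

Can lengths alone say how far each bond has changed? A second measure is needed, and here the bond orders are Wiberg's, taken from GFN2-xTB. For the two drawn bonds, the saddle point has C8-C4 with a bond order of 0.30 at the saddle and C10-O2 with a bond order of 0.27. What about the bonds around the ring carbons? The same structure has C3-C4 with a bond order of 1.21, C4-C5 with a bond order of 1.24 and O2-C3 with a bond order of 1.44. And the chain on the other side? There the computed structure shows C6-C10 with a bond order of 1.37 and C8-C6 with a bond order of 1.53.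

None of this gives a height, and a sceptic asks for one next. From here on, the zero is the starting minimum, in gas-phase electronic energy, except where stated.

OrbMol v2 (a neural network potential) provided the structures and energies.

How high is the step? The calculation yields a 28.2 kcal/mol barrier. One question remains: where does the step finish in energy? The computed answer is a reaction energy that comes to -0.8 kcal/mol between the minima at either end. The path began from a single initial conformer. The potential imitates ωB97M-V with def2-TZVPD. The energy of the saddle point was lowered by three tenths of a kcal/mol, to match DFT on like steps.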